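A trimethylsilyl group, two methoxy groups and a carbonyl oxygen stand on the four-membered carbon ring of `COC1=C(OC)[C@H]([Si](C)(C)C)C1=O`. The reaction as drawn, with labels on the reacting atoms, is `CO[C:1]1=[C:2](OC)[C@H:5]([Si](C)(C)C)[C:8]1=O>>CO[C:1](/[C:2](OC)=[CH:5]\[Si](C)(C)C)=[C:8]=O`. One methoxy group stands on C1 and the other on C2, and these two carbons share the double bond of the ring. Next to C2 lies C5, which bears the trimethylsilyl group and one hydrogen. C8 is the carbonyl carbon, bonded within the ring to C5 and C1. The step drawn here, read from left to right, is an electrocyclic ring opening of a cyclobutenone to a vinylketene. In the structure on the right the ring is gone, and the four carbons form an open chain that runs C5, C2, C1, C8. The methoxy groups remain on C1 and C2, and the trimethylsilyl group remains on C5. The carbonyl group of the ring becomes the ketene unit on the right, with C1 and C8 joined by a double bond and C8 still bearing its oxygen. Reading the two drawings against each other, C8-C5 breaks, C8-C1 rises to a double bond, C2-C5 rises to a double bond, and C1-C2 drops to a single bond.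

For the path, energies are given in electronic energy at B3LYP-D3(BJ)/def2-SVP in the gas phase, unless something else is named, and a barrier is counted from the minimum at the reactant end of the path. In the same way, bond orders are Wiberg bond orders in the IAO basis and charges are IAO charges. The path runs in one stage. The bond to look at on the path is C8-C5, the one that breaks in the drawing. For this breaking bond C8-C5, at 26% of the stretch of the path in which the bonds change the electronic energy at B3LYP-D3(BJ)/def2-SVP in the gas phase is 17.3 kcal/mol above the minimum at the reactant end of the path, with C8-C5 at 1.88 Å (bond order 0.67). How far along the stretch does C8-C5 reach the midpoint of its change? C8-C5 is half changed at 43% of the stretch of the path in which the bonds change. Where does the transition state lie? The transition state lies at 57% of that stretch. Judged by how far the bond changes have come, the transition state is late. How high is the barrier at that point? The calculation gives a 23.6 kcal/mol barrier in electronic energy above the minimum at the reactant end of the path at B3LYP-D3(BJ)/def2-SVP in the gas phase, beside a 26.7 kcal/mol barrier in electronic energy above the minimum at the reactant end of the path at ωB97M-V/def2-TZVP//B3LYP-D3(BJ)/def2-SVP in the gas phase. C5 and C8 are the atoms to look at there. What separates them at the transition state? At 57% of the stretch of the path in which the bonds change the electronic energy at B3LYP-D3(BJ)/def2-SVP in the gas phase is 23.6 kcal/mol above the minimum at the reactant end of the path, with C8-C5 at 2.29 Å (bond order 0.32). The point at 57% of that stretch is not the path's end: its energy stands 6.3 kcal/mol above the minimum at the product end of the path. The step has a reaction energy of 17.3 kcal/mol in electronic energy between the minima at the two ends of the path at B3LYP-D3(BJ)/def2-SVP in the gas phase.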